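The reactant is an amino acid in which a secondary amine nitrogen joins an isobutyl group to the methylene carbon of an acetic acid unit. The labelled reaction is `C[CH:4](C)[CH2:3][NH:5][CH2:7]C(=O)O>>C[CH2:4]C.[O-]/C(O)=[CH:7]/[NH+:5]=[CH2:3]`. As drawn, the products are propane and a charged fragment with an iminium nitrogen and an enolate oxygen. C4-C3 breaks, C7-H7 breaks and C4-H7 forms; the reacting atoms form a ring of five atoms at the transition state. In the calculation the product end of the path is one complex in which the product molecules lie side by side.

In e, and in the order reactant end of the path, transition state, product end, the named atoms bear these IAO charges, at B3LYP-D3(BJ)/def2-SVP: N5 -0.39, -0.22, -0.07; C3 -0.13, -0.22, -0.33; C4 -0.09, -0.22, -0.21; H7 0.13, 0.14, 0.12; C7 -0.21, -0.23, -0.26. C4 is the methine carbon of the isobutyl group, bonded to two methyl groups and to the methylene carbon C3; on the way to the transition state C4 has become more negative by 0.13 e: the largest such shift among the named atoms. N5 is the amine nitrogen, placed between the methylene carbon C3 and the carbon C7 that bears the carboxylic acid group; among the named atoms N5 has become more positive by 0.17 e on the way to the transition state, more than any other.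

Once more in the order reactant end of the path, transition state, product end, the bonds that change have these Wiberg orders (IAO basis, at B3LYP-D3(BJ)/def2-SVP): C4-H7 0.00, 0.43, 0.95; C4-C3 0.98, 0.36, 0.00; C7-H7 0.93, 0.49, 0.00; C3-N5 1.01, 1.33, 1.45; C7-N5 1.01, 1.09, 1.32. In addition, as drawn, the bond from C7 to the carboxyl carbon goes from single to double, and the carbonyl bond goes from double to single. C4-C3 ties the methine carbon to the methylene carbon next to nitrogen, and C4-H7 is the new bond of propane to the hydrogen drawn on C7 in the reactant; among the bonds that form or break the one furthest along at the transition state is C4-C3, which breaks, at 64% of its change in bond order; the one least far along is C4-H7, which forms, at 45%. C4-H7 makes up 52% of the stretching of the three forming and breaking bonds in the transition state's imaginary mode (1344i cm-1): the largest share. The Wiberg orders of an atom's own changing bonds, summed at the reactant end of the path, then at the transition state, then at the product end: C4 (C4-H7 and C4-C3): 0.98, 0.79, 0.95, with its lowest value at the transition state; N5 (C3-N5 and C7-N5): 2.02, 2.42, 2.77, with a value at the transition state that is neither its lowest nor its highest by as much as 0.10. For this cleavage within the isobutyl group the calculation gives a barrier of 93.3 kcal/mol in electronic energy above the minimum at the reactant end of the path at ωB97M-V/def2-TZVP//B3LYP-D3(BJ)/def2-SVP in the gas phase.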